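I read the drawing before anything else. The reactant is `CC(C)[N@H+:9]([O-:7])[CH3:8]`. N9 carries four things: a hydrogen, an isopropyl group, the methyl carbon C8 and the oxygen O7. N9 is drawn with a positive formal charge, O7 with a negative one. The product is `CC(C)[NH:9][O:7][CH3:8]`, drawn with no formal charges. There the methyl carbon sits on O7, and O7 is bonded to N9 as in the reactant.

I commit to the bond list. C8-O7 forms. C8-N9 breaks. Two bonds change, and the reacting atoms C8, N9 and O7 make a ring of three atoms at the transition state.

What would one expect from the structures alone? The forecaster reasoned that the methyl group has no substituent to support cationic or radical character at its carbon. It reasoned that a shift of a saturated carbon within three centres should suffer from poor orbital overlap, so the climb should be costly. The forecaster argued that the driving force from a charge-separated reactant to a neutral product should offset part of that cost. For the geometry, the forecaster pictured the methyl carbon bridging nitrogen and oxygen, and it expected the forming bond to be slightly the longer of the two partial bonds. It also expected the breaking bond to be further along than the forming one.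

The energies are electronic energies at B3LYP-D3/TZVP in the gas phase, each side as the set optimised it: the energies and the saddle point come from the RGD1 data set, which assigned the saddle point to this reaction with a trained classifier and reports no path followed from it at a DFT level. Ours are the bond orders (Wiberg, IAO basis) and the IAO charges, at B3LYP-D3(BJ)/def2-SVP on the set's geometries.

I take the geometry next. The optimised saddle point has C8-O7 at 1.89 Å and C8-N9 at 1.83 Å at the transition state. On the oxygen side, the forecast of 1.98 Å for C8-O7 was 0.09 Å too long, which counts as a hit. For the bond to nitrogen: the forecast of 1.93 Å for C8-N9 was 0.10 Å too long, which counts as a hit.

How far has each bond come? In bond order I find C8-O7 with a bond order of 0.42 and C8-N9 with a bond order of 0.50. As shares of the change, C8-O7 stands at 39% of its change in bond order, and C8-N9 stands at 48% of its change in bond order. The blind forecast that C8-N9 would be further along than C8-O7 at the transition state has the numbers leaning in its favour: they put C8-N9 ahead, though not by enough on every measure for a firm call. Where does the saddle point stand between the two sides? On average the two forming and breaking bonds stand at 43% of their change in bond order at the transition state, and this is a central transition state.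

Only now the energies. The calculation gives a barrier above the reactant that comes to 62.3 kcal/mol. The blind forecast of 34.0 kcal/mol for the barrier was 28.3 kcal/mol too low. Comparing the two sides yields a reaction energy that comes to -11.6 kcal/mol. For the way back I note a 73.9 kcal/mol reverse barrier above the product.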